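Look first at what sits on the atoms that will react. In `FC(F)[C:4]#[N+:9][S-:2]` you have a chain of three atoms, C4, N9 and S2. C4 carries a difluoromethyl group, N9 bears the formal positive charge and S2 the formal negative one. In `C[C:3](C)=[CH:7]OC(F)(F)F` the double bond joins C3 and C7. C3 carries two methyl groups. C7 carries one hydrogen and a trifluoromethoxy group, attached through its oxygen.

Which end of the chain meets which carbon? That is the fork. Two bonds form in each path. On the path called methyl-bearing carbon at carbon, C4-C3 and S2-C7 form: `FC(F)[C:4]#[N+:9][S-:2].C[C:3](C)=[CH:7]OC(F)(F)F>>C[C:3]1(C)[C:4](C(F)F)=[N:9][S:2][C@@H:7]1OC(F)(F)F`. On the path called methyl-bearing carbon at sulfur, C4-C7 and S2-C3 form: `FC(F)[C:4]#[N+:9][S-:2].C[C:3](C)=[CH:7]OC(F)(F)F>>C[C:3]1(C)[S:2][N:9]=[C:4](C(F)F)[C@H:7]1OC(F)(F)F`. Either way the product is a five-membered ring holding sulfur, nitrogen and three carbons. The sulfur atom sits next to the carbon with the trifluoromethoxy group in `C[C:3]1(C)[C:4](C(F)F)=[N:9][S:2][C@@H:7]1OC(F)(F)F` and next to the carbon with the two methyl groups in `C[C:3]1(C)[S:2][N:9]=[C:4](C(F)F)[C@H:7]1OC(F)(F)F`. In both rings, C3-C7 drops to a single bond and C4-N9 drops to a double bond.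

What would you forecast from the drawings alone? The forecaster reasoned that C4 should be the electrophilic end of the chain and S2 the nucleophilic end. It reasoned that the lone pair of the ether oxygen on C7 would push electron density onto C3. The forecaster mistakenly thought that the two methyl groups on C3 would reinforce this polarization, when in fact they oppose it by pushing π electron density towards C7. The forecaster argued that nucleophilic C3 should pair with electrophilic C4 and that S2 should pair with C7. The forecaster expected that the methyl-bearing carbon at carbon path would have the lower barrier.

The level is ωB97M-V/def2-TZVP//B3LYP-D3(BJ)/def2-SVP in the gas phase and the energies are given in electronic energy, unless something else is named; a barrier is counted from the separated molecules. On the two barriers, the blind forecast that the methyl-bearing carbon at carbon path would have the lower barrier does not hold: the barrier in electronic energy above the separated molecules at ωB97M-V/def2-TZVP//B3LYP-D3(BJ)/def2-SVP in the gas phase on the methyl-bearing carbon at carbon path, 10.1 kcal/mol, and that on the methyl-bearing carbon at sulfur path, 9.7 kcal/mol, are about the same.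

Ask next what the two saddle points look like. On the methyl-bearing carbon at carbon path, the two new bonds are C4-C3 and S2-C7. The optimised structure has 2.24 Å for C4-C3 and 2.88 Å for S2-C7 at the transition state of the methyl-bearing carbon at carbon path. Now cross over to the methyl-bearing carbon at sulfur path, with C4-C7 and S2-C3 as its new bonds. Its saddle point comes with 2.16 Å for C4-C7 and 2.92 Å for S2-C3 at the transition state of the methyl-bearing carbon at sulfur path.

So where does that leave the two paths? In the calculation, the barrier in electronic energy above the separated molecules at ωB97M-V/def2-TZVP//B3LYP-D3(BJ)/def2-SVP in the gas phase of the methyl-bearing carbon at sulfur path and that of the methyl-bearing carbon at carbon path lie 0.4 kcal/mol apart, which counts as about the same. The methyl-bearing carbon at sulfur path and the methyl-bearing carbon at carbon path lie too close to name a winner.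

Now look inside the transition states, and fix the terms before you do. By bond order is meant the Wiberg bond order in the IAO basis, by charge the IAO charge, at B3LYP-D3(BJ)/def2-SVP. How far along the path do these structures stand? The transition state is early in both paths. And where do the two saddle points differ in their atoms? Take the carbon end of the chain: the charge on C4 at the transition state of the methyl-bearing carbon at sulfur path, 0.07 e, is more positive than that at the transition state of the methyl-bearing carbon at carbon path, 0.04 e. At the sulfur end, the charge on S2 at the transition state of the methyl-bearing carbon at carbon path, 0.04 e, is more positive than that at the transition state of the methyl-bearing carbon at sulfur path, 0.01 e.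

One more pair of barriers belongs beside these. The barrier in electronic energy above the separated molecules at B3LYP-D3(BJ)/def2-SVP in the gas phase on the methyl-bearing carbon at carbon path, 3.8 kcal/mol, and that on the methyl-bearing carbon at sulfur path, 4.3 kcal/mol, are about the same. And the two rings themselves, what do they come to? The reaction energy in electronic energy between the separate, relaxed molecules of the two sides at ωB97M-V/def2-TZVP//B3LYP-D3(BJ)/def2-SVP in the gas phase on the methyl-bearing carbon at carbon path, -59.0 kcal/mol, is lower than that on the methyl-bearing carbon at sulfur path, -56.8 kcal/mol.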